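In `[CH2:2]=[CH:9][CH:6]=[CH2:4].C[CH:7]=[S:5]>>C[C@H:7]1[CH2:2][CH:9]=[CH:6][CH2:4][S:5]1`, a methyl group and one hydrogen sit on C7, the carbon of the carbon-sulfur double bond in the thiocarbonyl compound `C[CH:7]=[S:5]`, and the neighbouring sulfur S5 carries no substituent. The step drawn here, read from left to right, is a hetero-Diels-Alder reaction of a diene with a thiocarbonyl compound. The diene `[CH2:2]=[CH:9][CH:6]=[CH2:4]` is an open chain of four carbons, with methylene ends at C2 and C4 and one hydrogen on each of the inner carbons C9 and C6. Its double bonds are C2-C9 and C6-C4, linked by the single bond C9-C6. The product `C[C@H:7]1[CH2:2][CH:9]=[CH:6][CH2:4][S:5]1` is a six-membered ring of five carbons and one sulfur. Two bonds form: C2-C7 closes between a methylene end and the methyl-bearing carbon, and C4-S5 closes between the other methylene end and sulfur. C7-S5 drops to a single bond. C2-C9 drops to a single bond, C6-C4 drops to a single bond, and C9-C6 rises to a double bond. In the product, C7 is a stereocentre bearing methyl, hydrogen, C2 and S5. Reaction energies are differences between the separate, relaxed molecules of the two sides; one set of geometries, optimised at B3LYP-D3(BJ)/def2-SVP, serves both levels; all energies are electronic energies in the gas phase. At M06-2X/def2-TZVP this step's reaction energy is -42.4 kcal/mol; at ωB97M-V/def2-TZVP it is -43.3 kcal/mol: a shift of -0.9 kcal/mol. For this class (160 counted steps), the shift has its median at -2.8 kcal/mol; -4.3 kcal/mol to -1.4 kcal/mol holds eight of ten; among those counted, this step lies over that span. For a further step of this class, take 2.8 kcal/mol off its reaction energy at M06-2X/def2-TZVP to estimate the one at ωB97M-V/def2-TZVP, allowing 1.5 kcal/mol, as far as that span reaches from the median; such a margin covers the move from one level to the other and says nothing of the error left at the second; a margin of more than half the median (1.5 kcal/mol on 2.8 kcal/mol) leaves the sign of the shift settled in eight cases of ten and its size open between -4.3 kcal/mol and -1.4 kcal/mol: what carries over is which way, not how far. On this step: -42.4 kcal/mol less 2.8 kcal/mol gives -45.2 kcal/mol; the value computed at ωB97M-V/def2-TZVP is -43.3 kcal/mol, a gap of 1.9 kcal/mol, outside the margin; the rule aside, only 0.9 kcal/mol separates the value at M06-2X/def2-TZVP from the value at ωB97M-V/def2-TZVP: the estimate lies further off than that.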